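What separates the cis lactone from the trans lactone when `O=C=CBr` meets `CC(C)(C)OCC=O`?

I start with the atoms. In `O=[C:2]=[CH:3]Br` the carbonyl carbon is C2, and C3 is the carbon that carries the bromine. In `CC(C)(C)OC[CH:9]=[O:5]` the aldehyde carbon is C9 and its oxygen is O5. C9 also carries the methylene group with the tert-butyl ether.

I pair them up. C3 meets C9, and C2 meets O5. C3-C9 is a new bond. C2-O5 is a new bond. C3-C2 drops to a single bond, and C9-O5 drops to a single bond. The product ring has four members: three carbons and one oxygen. Written out, the change is `O=[C:2]=[CH:3]Br.CC(C)(C)OC[CH:9]=[O:5]>>CC(C)(C)OC[C@@H:9]1[C@H:3](Br)[C:2](=O)[O:5]1`.

Now the fork. Both paths make these same bonds. They part by name: one ends at the cis lactone `CC(C)(C)OC[C@H:9]1[O:5][C:2](=O)[C@H:3]1Br`, the other at the trans lactone `CC(C)(C)OC[C@H:9]1[O:5][C:2](=O)[C@@H:3]1Br`. I compare the two drawings. C9 has the same configuration in both, and C3 has the opposite one. The two names refer to the bromine on C3 and the side chain on C9.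

Two questions stand open. Which of the two paths has the lower barrier? And what differs between the two transition states?

Before I go up either path, I fix my terms. By bond order is meant the Wiberg bond order in the IAO basis, by charge the IAO charge, at B3LYP-D3(BJ)/def2-SVP.

I take the cis lactone path first, up to its saddle point. On average the two forming bonds stand at 33% of their change in bond order at the transition state of the cis lactone path. As for its place on the path, the transition state of the cis lactone path is early.

Then the trans lactone path, from the same two molecules to its own saddle point. On average the two forming bonds stand at 41% of their change in bond order at the transition state of the trans lactone path. As for its place on the path, the transition state of the trans lactone path is central.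

Both saddle points now stand before me. I need their heights, counted from one common start. Unless something else is named, an energy here is an electronic energy at ωB97M-V/def2-TZVP on geometries from B3LYP-D3(BJ)/def2-SVP in the gas phase, and a barrier is counted from the separated molecules. The two paths share their separated molecules, and I put the two barriers side by side. From the trans lactone path to the cis lactone path the barrier in electronic energy above the separated molecules at ωB97M-V/def2-TZVP//B3LYP-D3(BJ)/def2-SVP in the gas phase goes down by 1.3 kcal/mol, from 18.9 kcal/mol to 17.6 kcal/mol. The cis lactone path is favoured over the trans lactone path, of the paths computed. That verdict is the one at ωB97M-V/def2-TZVP, and the levels tried split on it.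

I look at the two barriers once more. The barrier in electronic energy above the separated molecules at B3LYP-D3(BJ)/def2-SVP in the gas phase on the trans lactone path, 14.0 kcal/mol, and that on the cis lactone path, 13.6 kcal/mol, are about the same. I also want the two products against the separated molecules. The reaction energy in electronic energy between the separate, relaxed molecules of the two sides at ωB97M-V/def2-TZVP//B3LYP-D3(BJ)/def2-SVP in the gas phase on the trans lactone path, -39.8 kcal/mol, is lower than that on the cis lactone path, -38.3 kcal/mol.

Now back to the saddle points, one question at a time. How even is the growth of the two new bonds? The synchronicity at the transition state of the trans lactone path, 0.71, is smaller than that at the transition state of the cis lactone path, 0.88.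

Next the charges, atom by atom. I begin with C3, the carbon that carries the bromine. The charge on C3 at the transition state of the trans lactone path, -0.40 e, is more negative than that at the transition state of the cis lactone path, -0.37 e. C9, the aldehyde carbon, is next. The charge on C9 at the transition state of the trans lactone path, 0.20 e, is more negative than that at the transition state of the cis lactone path, 0.25 e. Then C2, the carbonyl carbon. The charge on C2 at the transition state of the trans lactone path, 0.44 e, and that at the transition state of the cis lactone path, 0.45 e, are about the same. That leaves the oxygen. The charge on O5 at the transition state of the cis lactone path, -0.41 e, is more negative than that at the transition state of the trans lactone path, -0.32 e.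

Does the charge on O5 go along with the barrier in this pair?

In this pair the lower barrier in electronic energy above the separated molecules at ωB97M-V/def2-TZVP//B3LYP-D3(BJ)/def2-SVP in the gas phase goes with the more negative charge on O5 at the transition state.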